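Let us begin with the bonds, and you can follow them on the labelled reactant `O[C:8](O)([OH:7])[NH:2][NH2:6]`. Three bonds break: N6-H6 breaks, O7-H7 breaks, and C8-N2 breaks. One bond forms: H7-H6 forms, and that new bond is the whole of the product `[H][H]`. What is left of the carbon end? C8-O7 rises to a double bond, which gives `O=C(O)O`. And the nitrogen end? N2-N6 rises to a double bond, which gives `[H]/N=N\[H]`. So one molecule falls apart into three.

Now trace the reacting atoms round: H6, N6, N2, C8, O7, H7, and back to H6. At the saddle point these reacting atoms form a ring of six atoms. Every change you have just written down takes place along that ring, in the same step.

How high is the saddle point above the reactant? Before any number, you need the convention: barriers are counted from the minimum at the reactant end of the path; unless something else is named they are given in electronic energy, in the gas phase, at B3LYP-D3(BJ)/def2-SVP. The geometries of the saddle point and of the minima on both sides were optimised there, and every other level you meet below is a single point on those geometries.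

On its own geometries the calculation finds a barrier in electronic energy above the minimum at the reactant end of the path at B3LYP-D3(BJ)/def2-SVP in the gas phase that comes to 71.4 kcal/mol. For the energy of reaction it has a 21.4 kcal/mol reaction energy in electronic energy between the minima at the two ends of the path at B3LYP-D3(BJ)/def2-SVP in the gas phase.

What does the barrier come to at each of the other levels, and how large is each shift? Take the closest name to begin with: you get a barrier in electronic energy above the minimum at the reactant end of the path at B3LYP/def2-SVP//B3LYP-D3(BJ)/def2-SVP in the gas phase that comes to 72.4 kcal/mol, along with a 19.7 kcal/mol reaction energy in electronic energy between the minima at the two ends of the path at B3LYP/def2-SVP//B3LYP-D3(BJ)/def2-SVP in the gas phase.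

Next comes a level that differs in both parts of its name. Here you read a barrier in electronic energy above the minimum at the reactant end of the path at M06-2X/def2-TZVP//B3LYP-D3(BJ)/def2-SVP in the gas phase that comes to 83.5 kcal/mol. As for the shift, going from B3LYP-D3(BJ)/def2-SVP to M06-2X/def2-TZVP//B3LYP-D3(BJ)/def2-SVP, in electronic energy in the gas phase, raises the barrier, counted from the minimum at the reactant end of the path, by 12.1 kcal/mol. The products at this level lie at a 27.5 kcal/mol reaction energy in electronic energy between the minima at the two ends of the path at M06-2X/def2-TZVP//B3LYP-D3(BJ)/def2-SVP in the gas phase.

One level remains, and it yields a barrier in electronic energy above the minimum at the reactant end of the path at ωB97M-V/def2-TZVP//B3LYP-D3(BJ)/def2-SVP in the gas phase that comes to 81.4 kcal/mol. Its two ends are separated by a 25.9 kcal/mol reaction energy in electronic energy between the minima at the two ends of the path at ωB97M-V/def2-TZVP//B3LYP-D3(BJ)/def2-SVP in the gas phase. And its shift against the geometry's own level? Going from B3LYP-D3(BJ)/def2-SVP to ωB97M-V/def2-TZVP//B3LYP-D3(BJ)/def2-SVP, in electronic energy in the gas phase, raises the barrier, counted from the minimum at the reactant end of the path, by 10.0 kcal/mol.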